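From the reaction `O=C1CC[N+:9](=[CH2:6])[N-:1]1.Brc1ccc(C[C:4]#[CH:7])cc1>>O=C1CC[N:9]2[CH2:6][C:4](Cc3ccc(Br)cc3)=[CH:7][N:1]12` the forecaster reasoned that C6-C4 and N1-C7 should form in one concerted passage. The step drawn here, read from left to right, is a 1,3-dipolar cycloaddition of an azomethine imine to an alkyne. Partner A is `[CH2:6]=[N+:9]1CCC(=O)[N-:1]1`, which bears N1, C6 and N9, and partner B is `[CH:7]#[C:4]Cc1ccc(Br)cc1`, which bears C4 and C7. Partner A is built on a five-membered ring of two nitrogen atoms, two methylene carbons and a carbonyl carbon. N1 carries the formal negative charge and is bonded to the carbonyl carbon. N9 carries the formal positive charge and a double bond to the exocyclic methylene carbon C6. In partner B, C7 is the terminal carbon of the alkyne and C4 the internal one, which bears a benzyl group with bromine at the para position of its ring. The new bonds join C6 to C4 and N1 to C7. C6-N9 drops to a single bond, and C4-C7 becomes the double bond of the new ring. The product holds two five-membered rings that share the nitrogen-nitrogen bond.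

The forecaster judged C6 the electrophilic end of the dipole and N1 its nucleophilic end. It reasoned that the dipole would be stabilised only by the carbonyl group and would need no strong activation of the alkyne. It argued that an unactivated terminal alkyne should still be a weaker partner than an electron-poor alkyne. The barrier above the pre-reaction complex was expected to reflect that balance. The forecaster pictured both forming bonds as partial bonds of the usual kind for such a path. The forecaster concluded that both should stand roughly halfway along the path and that the transition state should be central.

The saddle point is marked by a single imaginary frequency of 416i cm-1, and the path runs in one stage. Within that mode, of the stretching of the two forming bonds in the imaginary mode, C6-C4 makes up 69%. The optimised structure has C6-C4 measuring 2.20 Å at the transition state. The forecast of 2.25 Å for C6-C4 is 0.05 Å longer than the calculated value and counts as a hit. At the nitrogen end, the same structure has N1-C7 measuring 2.22 Å. The forecast of 2.35 Å for N1-C7 is 0.13 Å longer than the calculated value and counts as a hit. The closed ring of the product has C6-C4 measuring 1.52 Å at the product end of the path and N1-C7 measuring 1.39 Å.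

How far have the bonds come at the saddle point? By bond order is meant the Wiberg bond order in the IAO basis, by charge the IAO charge, at B3LYP-D3(BJ)/def2-SVP. The new contacts appear as C6-C4 with a bond order of 0.34 at the transition state and N1-C7 with a bond order of 0.28. Of the bonds already present, the structure keeps C6-N9 with a bond order of 1.40 and C4-C7 with a bond order of 2.49. Expressed as progress, C6-C4 stands at 33% of its change in bond order, and N1-C7 stands at 26% of its change in bond order. The two forming bonds have made 30% of their change in bond order on average, with a synchronicity of 0.88 at the transition state. The blind forecast that the transition state would be central does not hold: this is an early transition state.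

The electronic side of the encounter comes next. Between the partners, partner A has given up 0.03 e of charge at the transition state, and partner B has taken up 0.03 e of charge at the transition state. The frontier levels of partner A are the HOMO of partner A at -6.2 eV at B3LYP-D3(BJ)/def2-SVP and the LUMO of partner A at -1.7 eV at B3LYP-D3(BJ)/def2-SVP. Those of partner B are the HOMO of partner B at -6.6 eV at B3LYP-D3(BJ)/def2-SVP and the LUMO of partner B at -0.7 eV at B3LYP-D3(BJ)/def2-SVP. Among these orbitals, the gap from the HOMO of partner B to the LUMO of partner A at B3LYP-D3(BJ)/def2-SVP, 4.9 eV, is smaller than the gap from the HOMO of partner A to the LUMO of partner B at B3LYP-D3(BJ)/def2-SVP, 5.5 eV.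

The energies of the step remain to be told, and one convention covers them. What follows is electronic energy at ωB97M-V/def2-TZVP on geometries from B3LYP-D3(BJ)/def2-SVP in the gas phase, with each barrier counted from the complex of the two partners, wherever nothing else is named. For the whole step the calculation gives a -50.6 kcal/mol reaction energy at ωB97M-V/def2-TZVP//B3LYP-D3(BJ)/def2-SVP in the gas phase, in electronic energy, between the minima at the two ends of the path. Reaching the saddle point costs partner A an electronic distortion energy of partner A of 12.3 kcal/mol at B3LYP-D3(BJ)/def2-SVP in the gas phase. Partner B pays an electronic distortion energy of partner B of 10.7 kcal/mol at B3LYP-D3(BJ)/def2-SVP in the gas phase. Against these stands an electronic interaction energy of -18.0 kcal/mol between the two distorted partners at the transition state at B3LYP-D3(BJ)/def2-SVP in the gas phase. The same geometry yields a 4.9 kcal/mol barrier at B3LYP-D3(BJ)/def2-SVP in the gas phase, in electronic energy, above the separated molecules. The height on which the step is judged is an 18.3 kcal/mol barrier at ωB97M-V/def2-TZVP//B3LYP-D3(BJ)/def2-SVP in the gas phase, in electronic energy, above the complex of the two partners. The blind forecast of 19.0 kcal/mol for the barrier in electronic energy above the complex of the two partners at ωB97M-V/def2-TZVP//B3LYP-D3(BJ)/def2-SVP in the gas phase lies 0.7 kcal/mol over the calculated value and counts as a hit.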